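`[CH:6]1=[CH:2][CH2:9][N:7]=[N:5][CH2:1]1>>[CH:6]([CH:2]=[CH2:9])=[CH2:1].[N:7]#[N:5]`

`C1CC([C:2]2=[CH:6][CH2:1][N:5]=[N:7][CH2:9]2)C1>>C1CC([C:2]([CH:6]=[CH2:1])=[CH2:9])C1.[N:7]#[N:5]`

Read from left to right, both reactions drawn here are of one class: each is a retro-Diels-Alder loss of dinitrogen from a 3,6-dihydropyridazine to a diene.

One change between the two structures: C2 carries a hydrogen in the hydrogen member and a cyclobutyl group in the cyclobutyl member. The rest of the drawing is shared, labels included. Each reactant is a six-membered ring with two neighbouring nitrogens. Going round it: C6, C2, C9, N7, N5, C1, then back to C6. Drawn double in the ring are C2-C6 and N5-N7. The bond changes are the same for both members: C9-N7 breaks and C1-N5 breaks, and no bond forms between atoms that were unbonded. Along with that, C9-C2 rises to a double bond, C6-C1 rises to a double bond, C2-C6 drops to a single bond and N5-N7 rises to a triple bond. Now the position of the group: C2 is bonded directly to C9, whose bond to N7 breaks. C2 itself keeps all its neighbours, and its bonds to C9 and C6 change order. The cyclobutyl group is attached through one ring carbon, and its four-membered ring stays intact. Products: N5 and N7 leave as dinitrogen. The chain C1, C6, C2, C9 is butadiene in the hydrogen member, and butadiene with the cyclobutyl group on the inner carbon C2 in the cyclobutyl member.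

Which barrier is the lower is said only for gaps over 1.0 kcal/mol; the barriers are told in electronic energy, in the gas phase; no structure is optimised anew for either level: the geometries are those of B3LYP-D3(BJ)/def2-SVP; for either member a barrier is the height above the reactant at its lowest located minimum. At M06-2X/def2-TZVP one finds a barrier of 11.4 kcal/mol for the hydrogen member and of 12.9 kcal/mol for the cyclobutyl member: the hydrogen member has the lower one, by 1.5 kcal/mol. The hydrogen member's barrier stands at 12.5 kcal/mol and the cyclobutyl member's at 13.8 kcal/mol at ωB97M-V/def2-TZVP; between the two lies a gap of 1.3 kcal/mol, the hydrogen member being the lower. The hydrogen member's barrier moves by +1.1 kcal/mol from M06-2X/def2-TZVP to ωB97M-V/def2-TZVP, the cyclobutyl member's by +0.9 kcal/mol: the gap (the cyclobutyl member's barrier less the hydrogen member's) goes from +1.5 kcal/mol to +1.3 kcal/mol and so moves by 0.2 kcal/mol. Over 315 counted pairs, made of 253 reactions of this class, barriers move by 1.1 kcal/mol in the median, gaps by 0.2 kcal/mol, each taken without its sign; in eight of ten pairs the gap moves by 0.3 kcal/mol at most; 146 of the pairs have a gap that is called at M06-2X/def2-TZVP: at ωB97M-V/def2-TZVP the order is kept in 133 of these, turned round in none and too close to call in 13; this pair is among those counted. When a further pair of the class is taken up, carry the gap over from M06-2X/def2-TZVP to ωB97M-V/def2-TZVP unchanged and allow 0.3 kcal/mol, which covers eight cases of ten; the barriers themselves move at least twice as far: 1.1 kcal/mol in the median against 0.2 kcal/mol; these numbers are on the change of level alone, not on how true either level is. This pair's own move of the gap, 0.2 kcal/mol, lies within the 0.3 kcal/mol of eight in ten; the order of the two holds, with the hydrogen member the lower at M06-2X/def2-TZVP as at ωB97M-V/def2-TZVP.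

How often such an estimate holds was counted on some computed cases of the class; for further cases it may hold less often.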